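`COC(=O)O[CH:5]=[CH2:1].Fc1cc(F)cc([C:8](=[O:3])[O:10][OH:6])c1>>COC(=O)O[C@H:5]1[CH2:1][O:6]1.Fc1cc(F)cc([C:8]([OH:3])=[O:10])c1`

`COC(=O)O[CH:5]=[CH2:1].C1CC1[C:8](=[O:3])[O:10][OH:6]>>COC(=O)O[C@@H:5]1[CH2:1][O:6]1.C1CC1[C:8]([OH:3])=[O:10]`

Each of the two reactions drawn here, read from left to right, is an epoxidation of an alkene by a peracid (the Prilezhaev reaction).

Same in both: the alkene partner, methyl vinyl carbonate, and the peracid function that attacks it. In the alkene, C5 carries the carbonate oxygen and C1 is the methylene end. In the peracid, C8 is the carbonyl carbon, with O3 as its carbonyl oxygen and O10 as the inner peroxide oxygen; O6 is the outer peroxide oxygen and carries H6.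

The bond changes as drawn are the same for both members. C1-O6 and C5-O6 form, and O6-O10 breaks, which hands O6 over to the alkene. O6-H6 breaks and H6-O3 forms. C1-C5 drops to a single bond. O10-C8 rises to a double bond, and C8-O3 drops to a single bond.

The one change is the group on C8. C8 keeps its three neighbours throughout: O3, O10 and that group. So the group stands on an atom that neither takes on nor gives up a neighbour, though both of that atom's bonds to oxygen change order. O6 lies two bonds from C8, through O10. In the 3,5-difluorophenyl member the group is a benzene ring with two fluorines, both meta to the point of attachment. In the cyclopropyl member it is a saturated ring of three carbons.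

Each reaction gives an epoxide, a three-membered ring of two carbons and one oxygen with the methyl carbonate on one ring carbon. The other product is the carboxylic acid of that member's group, in which O3 carries the former H6 and O10 is the carbonyl oxygen.

The geometries come from B3LYP-D3(BJ)/def2-SVP for both levels; a barrier means, for both members, the height above the separated molecules; all barriers here are electronic energies in the gas phase; two barriers that lie 1.0 kcal/mol or less apart count as too close to call.

At M06-2X/def2-TZVP, the 3,5-difluorophenyl member has a barrier of 27.1 kcal/mol and the cyclopropyl member one of 31.8 kcal/mol: the two lie 4.7 kcal/mol apart, and the 3,5-difluorophenyl member has the lower barrier.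

At ωB97M-V/def2-TZVP the calculation gives 22.8 kcal/mol for the 3,5-difluorophenyl member and 28.0 kcal/mol for the cyclopropyl member, a gap of 5.2 kcal/mol with the 3,5-difluorophenyl member as the lower.

Going from M06-2X/def2-TZVP to ωB97M-V/def2-TZVP, the barrier of the 3,5-difluorophenyl member moves by -4.3 kcal/mol, that of the cyclopropyl member by -3.8 kcal/mol; the gap, the cyclopropyl member's barrier less the 3,5-difluorophenyl member's, goes from +4.7 kcal/mol to +5.2 kcal/mol: a move of 0.5 kcal/mol.

Taking the counted pairs of the class together, 570 pairs of 412 reactions, a single barrier moves by a median of 4.1 kcal/mol, the gap of a pair by a median of 0.2 kcal/mol, signs left aside; eight of ten gaps stay within 0.5 kcal/mol; counted over the 443 pairs whose gap is called at M06-2X/def2-TZVP: the same order at ωB97M-V/def2-TZVP in 422, the other order in none, too close to call in 21; the count takes in this pair too.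

Where a further pair of the class comes in, carry the gap over from M06-2X/def2-TZVP to ωB97M-V/def2-TZVP unchanged and allow 0.5 kcal/mol, which covers eight cases of ten; a barrier by itself moves by 4.1 kcal/mol in the median, at least twice as far as a gap (0.2 kcal/mol); what is counted is what the change of level does to a pair's gap, not the error of either level.

For this pair the gap's move is 0.5 kcal/mol: within the 0.5 kcal/mol that covers eight cases of ten; and the order stands: the lower barrier is the 3,5-difluorophenyl member's at M06-2X/def2-TZVP and at ωB97M-V/def2-TZVP.

How often such an estimate holds was counted on some computed cases of the class; for further cases it may hold less often.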